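`N#CC[C:6]#[N+:8][S-:4].C[C:3]1=[CH:2]CCC1=O>>C[C@:3]12C(=O)CC[C@H:2]1[C:6](CC#N)=[N:8][S:4]2`

`N#CC[C:6]#[N+:8][S-:4].CO[C:3]1=[CH:2]CCC1=O>>CO[C@:3]12C(=O)CC[C@H:2]1[C:6](CC#N)=[N:8][S:4]2`

Taken from left to right as drawn, each of the two reactions is a 1,3-dipolar cycloaddition of a nitrile sulfide to an alkene.

Both the methyl member and the methoxy member start from the same nitrile sulfide, `N#CC[C:6]#[N+:8][S-:4]`, in which C6 carries a cyanomethyl group, C6 and N8 are triply bonded, and N8 and S4 bear a positive and a negative formal charge. Its partner on the left-hand side is `C[C:3]1=[CH:2]CCC1=O` in the methyl member and `CO[C:3]1=[CH:2]CCC1=O` in the methoxy member: each is a five-membered ring ketone with a double bond between C2 and C3, and C3 is bonded to the carbonyl carbon. The right-hand side of the methyl member is the single molecule `C[C@:3]12C(=O)CC[C@H:2]1[C:6](CC#N)=[N:8][S:4]2`, that of the methoxy member `CO[C@:3]12C(=O)CC[C@H:2]1[C:6](CC#N)=[N:8][S:4]2`. Each has two new bonds, C6-C2 and S4-C3, which close a five-membered ring of C2, C3, S4, N8 and C6, fused to the ketone ring at C2 and C3. No bond between two atoms is lost. C2-C3 drops to a single bond, C6-N8 is double on the right-hand side, and the formal charges on N8 and S4 are gone. The one group that differs is on C3: methyl in the methyl member, methoxy, bonded through its oxygen, in the methoxy member. C3 is an atom whose bonds change, and the group sits directly on it on both sides: on the left-hand side at one end of the double bond, on the right-hand side at the ring fusion, where C3 also holds S4.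

Neither the kind of energy nor the level changes: each number is an electronic reaction energy at B3LYP-D3(BJ)/def2-SVP; the same structures, those optimised in the gas phase, are used in both media; a reaction energy is, for both members, the difference between the separate, relaxed molecules of the two sides, left-hand side subtracted from right-hand side; two reaction energies within 1.0 kcal/mol of each other are too close to call; otherwise the more negative one is named as the lower. The methyl member's reaction energy in the gas phase amounts to -45.8 kcal/mol, the methoxy member's to -46.0 kcal/mol: too close to call, the difference being 0.2 kcal/mol. The methyl member has a reaction energy of -43.9 kcal/mol in a conductor-like polarizable continuum model of toluene, the methoxy member one of -42.8 kcal/mol; the two differ by 1.1 kcal/mol, with the methyl member the lower. The difference, the methoxy member's reaction energy less the methyl member's, is what a formal exchange would cost or give: the methoxy member's reaction forwards together with the methyl member's backwards. The methyl member's reaction energy shifts by +1.9 kcal/mol between the gas phase and the conductor-like model of toluene; the methoxy member's shifts by +3.2 kcal/mol; the difference between the two changes by 1.3 kcal/mol, from -0.2 kcal/mol to +1.1 kcal/mol. Within the class (1,131 counted pairs from 621 reactions), the median sizes are 1.4 kcal/mol for the shift of a reaction energy and 0.4 kcal/mol for the change of a difference; in eight pairs out of ten the change stays at 0.8 kcal/mol or less; ranking is possible in the gas phase for 879 pairs: in the conductor-like model of toluene the ranking comes out the same in 854, opposite in 1, too close to call in 24; the pairs counted for the class include this pair. If a further pair from the class is to be judged, the difference in the conductor-like model of toluene can be put equal to the one in the gas phase, a rule that is off by 0.8 kcal/mol or less eight times out of ten; the lower member stays the lower in 854 of 879 pairs that can be ranked; a difference changes by 0.4 kcal/mol in the median, a reaction energy on its own shifts by 1.4 kcal/mol: at least twice as much; agreement between the two settings is counted; the accuracy of the continuum model is a separate matter. Held against that rule, this pair's difference changes by 1.3 kcal/mol, outside the rule's 0.8 kcal/mol; in the gas phase no lower member can be named, while in the conductor-like model of toluene the methyl member lies lower.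

How often such an estimate holds was counted on some computed cases of the class; for further cases it may hold less often.

B3LYP-D3(BJ)/def2-SVP puts the gas-phase reaction energies too high: on the same geometries ωB97M-V/def2-TZVP gives -53.6 kcal/mol for the methyl member and -53.2 kcal/mol for the methoxy member.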